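The bonds to be made and broken can be read off the scheme: `Br[C:1]([CH:5]=[C:6]=[O:7])=[O:10].CO[C:9]#[CH:3]>>CO[c:9]1[o:10][c:1](Br)[cH:5][c:6](=[O:7])[cH:3]1`. The step drawn here, read from left to right, is a [4+2] cycloaddition of an alpha-oxoketene with an alkyne to a 4H-pyran-4-one.

Two new bonds have to be made, O10-C9 and C6-C3, and no bond has to break outright; everything else on the drawing is a change of bond order. The partner `[O:7]=[C:6]=[CH:5][C:1](=[O:10])Br` is an acid bromide and a ketene in one small molecule. C1 carries the bromine and is doubly bonded to O10. C5 carries one hydrogen and links C1 to C6. C6 is the central ketene carbon, with O7 as its oxygen. The partner `[CH:3]#[C:9]OC` is a terminal alkyne: C9 carries a methoxy group and C3 carries one hydrogen.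

The acid bromide brings a chain of four atoms, O10, C1, C5 and C6, and the alkyne brings two, C9 and C3. O10 attaches to the methoxy-bearing C9. C6 attaches to the hydrogen-bearing C3. The two ends of the chain are thereby tied to the two ends of the alkyne.

Along the chain, O10-C1 drops to a single bond, C1-C5 rises to a double bond and C5-C6 drops to a single bond. In the alkyne, C9-C3 drops from a triple bond to a double bond.

The product `CO[c:9]1[cH:3][c:6](=[O:7])[cH:5][c:1](Br)[o:10]1` is a six-membered ring of five carbons and one oxygen. The ring oxygen is O10, and its two neighbours are C1, which keeps the bromine, and C9, which keeps the methoxy group. Across the ring from O10 stands C6, now a ketone carbon with O7 as a ring substituent. C6 has C5 and C3 as neighbours, and each of these still carries its hydrogen. Neither the bromine nor the methoxy group leaves in this step, and both stay on carbons bonded to O10.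

Energies are electronic, at B3LYP-D3(BJ)/def2-SVP in the gas phase, counted from the complex of the two partners; how far a bond has come means the share made of its change in Wiberg bond order between the path's two ends. The barrier comes to 6.6 kcal/mol, the reaction energy to -56.4 kcal/mol. The saddle point in numbers: O10-C9 2.75 Å (bond order 0.01) and C6-C3 2.14 Å (bond order 0.29). 13%: so far, on the mean, the two forming bonds have come at the saddle point; over 244 steps of the class, computed alike, the median is 24%, and the middle eight tenths run from 15% to 27%: this step lies under the lower end of that span. These steps split at their median reaction energy, -58.4 kcal/mol: the more downhill half has its saddle points at a median of 23%, the other half at 25%: in this class the bonds have come less far at the saddle points of the more downhill steps; this step is of the less downhill half. Beside two other classes computed alike, from the most downhill on, each with its median reaction energy and the median of how far the bonds have come at its saddle points: this step's class, 244 steps: -58.4 kcal/mol, 24%; a ring closure of an alpha-diazoimine to a 1,2,3-triazole, 70 steps: -21.4 kcal/mol, 20%; a loss of carbon dioxide from a 1,3,4-oxadiazol-2(3H)-one to a nitrile imine, 89 steps: +38.3 kcal/mol, 70%. Of every 100 steps of this step's class 0 have the bond in O10-C9's place further along at the saddle point, 67 the one in C6-C3's place, and in 33 the two are level or no call can be made; in this step C6-C3 is the further along. Eight of ten or more of the steps of this step's class keep within 9 points of its median; allow for as much on a next step of the class; less far the more downhill that next step is.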